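I start with what sits on and next to the reacting atoms in `c1coc([C:7]([CH:8]=[CH2:3])=[O:1])c1.C1C[CH:6]=[CH:5]1>>c1coc([C:7]2=[CH:8][CH2:3][C@H:5]3CC[C@H:6]3[O:1]2)c1`. The step drawn here, read from left to right, is a hetero-Diels-Alder reaction of a heterodiene with an alkene. The first molecule, `[CH2:3]=[CH:8][C:7](=[O:1])c1ccco1`, is a vinyl ketone with a furan ring on its carbonyl carbon, C7. Its reacting chain runs O1, C7, C8, C3, with the carbonyl oxygen O1 at one end and the methylene end of the vinyl group, C3, at the other. Neither end carries a substituent: O1 has no group beyond C7, and C3 has two hydrogens beyond C8. The second molecule, `[CH:6]1=[CH:5]CC1`, is cyclobutene, a four-membered ring with one double bond, C5-C6. Each of C5 and C6 carries one hydrogen, and the other two ring carbons are methylene groups. The product, `[CH:8]1=[C:7](c2ccco2)[O:1][C@@H:6]2CC[C@@H:5]2[CH2:3]1`, is a single molecule with two fused rings, one six-membered and holding one oxygen, the other four-membered. Two bonds form: C3-C5 is a new bond, and O1-C6 is a new bond. C7-O1 drops to a single bond, C3-C8 drops to a single bond, and C5-C6 drops to a single bond. C8-C7 rises to a double bond, which carries the furan ring at C7. C5 and C6 are stereocentres in the product, each drawn with a defined configuration. Everything here is at B3LYP-D3(BJ)/def2-SVP in the gas phase, the geometries and harmonic frequencies too; the class is one in which two molecules become one; each reaction energy is the difference between the separate, relaxed molecules of the two sides: what the product side has, less what the reactant side has; 298.15 K, every species an ideal gas at 1 atm. In electronic energy the reaction energy is -35.8 kcal/mol, in free energy -17.9 kcal/mol: this step's correction comes to +17.9 kcal/mol. By itself the entropy term is +14.1 kcal/mol: of two molecules' translation and rotation only one molecule's is left in the product; zero-point energy and thermal enthalpy make up the other +3.8 kcal/mol of the correction. Taking every class together, over 22,021 computed steps in which two molecules become one, none larger than 28 non-hydrogen atoms, the middle one of the corrections is +18.1 kcal/mol; four in five stay between +16.1 kcal/mol and +19.7 kcal/mol; for a similar step of a class not counted here: add 18.1 kcal/mol to its electronic reaction energy; margin 2.0 kcal/mol. That count is mostly of cycloadditions, though, and a whole class of any kind can lie outside its margin, often at about 15 kcal/mol. +19.1 kcal/mol is the median correction of 174 counted steps of this one class; four in five of them lie from +18.3 kcal/mol to +19.8 kcal/mol; the step told here stands under that range. With the class known, add 19.1 kcal/mol to a further step's electronic reaction energy to get the one in free energy, with a margin of 0.8 kcal/mol (how far that range reaches from its median); neither margin says how accurate a reaction energy is at this level: each measures the spread of the correction. For this step the coarser estimate is -17.7 kcal/mol, the computed value -17.9 kcal/mol: 0.2 kcal/mol away, inside the coarser rule's margin of 2.0 kcal/mol. With the class's median instead, -35.8 kcal/mol plus 19.1 kcal/mol makes -16.7 kcal/mol, 1.2 kcal/mol away from the computed -17.9 kcal/mol, outside the class's margin of 0.8 kcal/mol; of the two the rule by the count of molecules lands nearer.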